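`COC(OC)[C:3](=[C:7]=[O:2])[C:1](C)=[O:5].CO[C:8]#[CH:10]>>COC(OC)[c:3]1[c:7](=[O:2])[c:8](OC)[cH:10][o:5][c:1]1C`

`COC(OC)[C:3](=[C:7]=[O:2])[C:1](C)=[O:5].C[C:8]#[CH:10]>>COC(OC)[c:3]1[c:7](=[O:2])[c:8](C)[cH:10][o:5][c:1]1C`

One class holds both reactions shown: taken from left to right as drawn, either one is a [4+2] cycloaddition of an alpha-oxoketene with an alkyne to a 4H-pyran-4-one.

One group is all that separates the two drawings: C8 of the alkyne carries a methoxy group in the methoxy member and a methyl group in the methyl member. On the left-hand side of each reaction stand two molecules. One is the alpha-oxoketene, identical in both members: C3 is double-bonded to C7, C7 is double-bonded to O2, and C3 also bears a dimethoxymethyl group and the acetyl carbon C1 with its carbonyl oxygen O5. The other is the alkyne, with a triple bond between C8 and the terminal carbon C10. On the right-hand side stands one molecule, a six-membered ring with one oxygen atom in it. Two bonds are new on that side: O5-C10 forms and C7-C8 forms. The ring runs C3, C7, C8, C10, O5, C1 and back to C3. No bond between two atoms is gone altogether, but the drawing redistributes the multiple bonds: C3-C7 drops to a single bond, O5-C1 drops to a single bond, C8-C10 goes from triple to double, and C1-C3 rises to a double bond. The changed group sits directly on C8, an atom whose bonds change, on both sides of the reaction. The methoxy member joins it to C8 through its oxygen, the methyl member through its carbon. On the right-hand side, C8 is bonded to C7 through the new bond.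

Lower means further towards the negative; at 1.0 kcal/mol or less apart, two reaction energies are too close to call; either member's reaction energy is a difference between the separate, relaxed molecules of the two sides: right-hand side less left-hand side; only the medium changes; the reaction energies stay electronic and at B3LYP-D3(BJ)/def2-SVP; in the solvent model no structure is relaxed again: reactants and products stand as optimised in the gas phase.

In the gas phase the methoxy member shows a reaction energy of -66.8 kcal/mol, the methyl member one of -64.0 kcal/mol: the methoxy member is lower in reaction energy by 2.8 kcal/mol.

The methoxy member has a reaction energy of -66.4 kcal/mol in a conductor-like polarizable continuum model of toluene, the methyl member one of -62.9 kcal/mol: the methoxy member is lower in reaction energy by 3.5 kcal/mol.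

Run the methyl member's reaction forwards and the methoxy member's backwards, on paper: the energy of that exchange is the methyl member's reaction energy less the methoxy member's.

On going from the gas phase to the conductor-like model of toluene the reaction energy of the methoxy member shifts by +0.4 kcal/mol, the one of the methyl member by +1.1 kcal/mol: the difference goes from +2.8 kcal/mol to +3.5 kcal/mol, a change of 0.7 kcal/mol.

In this class, where 333 pairs of 229 reactions are counted, 0.2 kcal/mol is the median size of a difference's change, 0.6 kcal/mol that of a reaction energy's shift; in eight pairs out of ten the change is 0.5 kcal/mol or less; a lower member can be named in the gas phase in 217 pairs: in the conductor-like model of toluene the same member is lower in 207, the other in none, and the call is too close in 10; this pair is part of that count.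

In the case of one more pair from this class, estimate the difference in the conductor-like model of toluene by the one in the gas phase; eight times out of ten the two lie within 0.5 kcal/mol; in 207 of the 217 ranked pairs the lower member stays the same; the 0.2 kcal/mol of a difference compares with 0.6 kcal/mol for a reaction energy on its own: at least double; what is measured is the change of medium, not the error of the continuum model.

For this pair the rule is off by 0.7 kcal/mol, a miss outside the 0.5 kcal/mol that covers eight pairs in ten; the methoxy member stays the lower member, in the gas phase and in the conductor-like model of toluene.

How often such an estimate holds was counted on some computed cases of the class; for further cases it may hold less often.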